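`CC1=[N:2][CH2:1][CH2:4]NC1`

The bonds C4-H1, C1-H1 and C4-C1 are the ones to be made and broken in the reaction `CC1=[N:2][CH2:1][CH2:4]NC1>>CC(CN[CH3:4])=[N+:2]=[CH-:1]`. What changes in this step is this: a carbon-hydrogen bond forms, a carbon-carbon bond breaks, a carbon-hydrogen bond breaks and a carbon-nitrogen single bond becomes a double bond; the class of this step holds steps that start from one molecule, taken from two public data sets and computed anew, that share one pattern of such changes with it. Of a structure only the changing bonds, and which of them have an atom in common, decide on membership; 10 non-hydrogen atoms is the largest member's size.

The reactant is one six-membered ring of four carbons and two nitrogens, with no formal charge. N2 is its imine nitrogen: it carries a double bond to the ring carbon that bears the methyl group and a single bond to C1. C1 and C4 are adjacent methylene carbons of the ring, each with two hydrogens, and H1 is one of the pair on C1. C4 is also bonded to the second ring nitrogen, an amine nitrogen with one hydrogen, and a further methylene group joins that nitrogen to the methyl-bearing carbon.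

C4-H1 forms and C1-H1 breaks. C4-C1 breaks in the same step, and with this ring bond gone the ring opens to a chain. C1-N2 rises to a double bond. In the product, C4 is a methyl group on the amine nitrogen, with the former H1 as its third hydrogen. C1 is a terminal carbon with one hydrogen and a formal negative charge. N2 bears a formal positive charge and has double bonds to both of its carbon neighbours.

Both barriers count from the minimum at the reactant end of the path, at B3LYP-D3(BJ)/def2-SVP, with geometries and harmonic frequencies of that level, as an ideal gas at 298.15 K and 1 atm; in this class one molecule passes through the saddle point. A Gibbs free energy of activation adds to the electronic barrier the changes in zero-point energy, thermal enthalpy and, times minus the temperature, entropy. A correction of -6.1 kcal/mol leads from this step's barrier of 76.0 kcal/mol in electronic energy to 69.9 kcal/mol in free energy. -1.0 kcal/mol is the entropy term by itself: translation and nearly all rotation of the single molecule carry through to the saddle point unchanged. 89 steps counted for the class: a median correction of -5.5 kcal/mol, four in five between -6.4 kcal/mol and -4.3 kcal/mol; this step's correction lies inside that range. With 5.5 kcal/mol taken off, the electronic barrier met the barrier in free energy within 1.2 kcal/mol in at least four of five counted steps; the same serves for a further step of the class. The rule's answer for this step is 70.5 kcal/mol, the calculated barrier 69.9 kcal/mol; they part by 0.6 kcal/mol: inside the margin.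

How often such an estimate holds was counted on some computed cases of the class; for further cases it may hold less often.

B3LYP-D3(BJ)/def2-SVP puts this step's electronic barrier too low: on the same geometries ωB97M-V/def2-TZVP gives 86.5 kcal/mol.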